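The groups on and next to the reacting atoms can be read off the reaction as drawn, `C[CH:2](C)[C:8](O)(O)[C:6](=O)O>>C[C:2](C)=[C:8](O)O.O=[CH:6]O`. What changes in this step is this: a carbon-hydrogen bond forms, a carbon-carbon bond breaks, a carbon-hydrogen bond breaks and a carbon-carbon single bond becomes a double bond; the class of this step holds steps that start from one molecule, taken from two public data sets and computed anew, that share one pattern of such changes with it. Of a structure only the changing bonds, and which of them have an atom in common, decide on membership; 10 non-hydrogen atoms is the largest member's size.

The reactant is one open-chain carboxylic acid with a geminal diol at the carbon next to the carboxyl group. That carbon, C8, bears two hydroxyl groups and is bonded to two further carbons: the carboxyl carbon C6, which carries a carbonyl oxygen and a hydroxyl group, and C2, which carries two methyl groups and the hydrogen H2. In this step the C8-C6 bond breaks and the C2-H2 bond breaks, while H2 passes to C6, where the C6-H2 bond forms. The C8-C2 bond rises to a double bond. At the saddle point the reacting atoms C2, H2, C6 and C8 form a ring of four atoms. Two molecules come out of the one. One is an alkene with its double bond between C2 and C8, the two methyl groups on C2 and the two hydroxyl groups on C8. The other is formic acid, in which C6 now bears the former H2 beside its carbonyl oxygen and hydroxyl group.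

Geometries from B3LYP-D3(BJ)/def2-SVP; on them electronic energies in the gas phase, barriers from the minimum at the reactant end of the path. The barrier of this step: 82.9 kcal/mol at B3LYP/def2-SVP; 82.5 kcal/mol at B3LYP-D3(BJ)/def2-SVP; the move, -0.4 kcal/mol. Among the 309 steps of its class computed alike the median move is -0.2 kcal/mol; between -0.6 kcal/mol and +0.3 kcal/mol lie eight of ten: this step lies inside that span. -0.2 kcal/mol: so small is the class's median move between B3LYP/def2-SVP and B3LYP-D3(BJ)/def2-SVP; for a next step of this class computed alike the allowance is what matters, 0.5 kcal/mol around the barrier at B3LYP/def2-SVP with the median added; eight of ten or more of the counted steps lay inside. Left as it stands, this step's 82.9 kcal/mol at B3LYP/def2-SVP lies 0.4 kcal/mol from its barrier at B3LYP-D3(BJ)/def2-SVP; adding the median gives 82.7 kcal/mol and leaves 0.2 kcal/mol: within the allowance. This step belongs to the 309 steps counted.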